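The fork is a matter of orientation, and it pays to pin it down before any number is trusted. The same two molecules, `[CH:2]#[N+:4][O-:5]` and `C[C:6]1=[CH:9]CCC1=O`, enter both paths. The three-atom chain C2, N4, O5 lies across the ring double bond C6-C9 of the cyclopentenone. C6 bears the methyl group and is bonded to the carbonyl carbon; C9 bears a hydrogen. On path 1 the new bonds are C2-C6 and O5-C9, giving `C[C@:6]12[CH:2]=[N:4][O:5][C@H:9]1CCC2=O`. On path 2 the chain is turned round: the new bonds are C2-C9 and O5-C6, giving `C[C@:6]12[O:5][N:4]=[CH:2][C@H:9]1CCC2=O`. In each path C6-C9 drops to a single bond, C2-N4 drops from a triple to a double bond, and the reacting atoms form a ring of five atoms at the transition state.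

What has to be known? How long are the forming bonds at each saddle point? How far has each of them come? How high is each barrier from the common zero? Does the reaction energy tell the two products apart?

Take path 1 and ask for distances. The optimised saddle point shows C2-C6 at 2.18 Å and O5-C9 at 2.28 Å at the transition state of path 1. A distance alone says nothing on bonding, and a second measure is needed: bond orders are Wiberg bond orders in the IAO basis, at B3LYP-D3(BJ)/def2-SVP. By that measure, C2-C6 has covered 30% of the way to its product bond order at the transition state of path 1, and O5-C9 has covered 27% of the way to its product bond order.

Now the same two questions for path 2. Its saddle point has C2-C9 at 2.14 Å and O5-C6 at 2.48 Å at the transition state of path 2. In bond order, C2-C9 has covered 33% of the way to its product bond order, while O5-C6 has covered 18% of the way to its product bond order. Which of these two new bonds has come further? In the calculation, at the transition state of path 2, C2-C9 is further along than O5-C6. Where along the way from reactants to products do the saddle points stand? Across the fork, the transition state is early in both paths.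

Geometry settled, the energies need a convention: barriers are counted from the separated molecules; unless something else is named they are given in electronic energy, in the gas phase, at ωB97M-V/def2-TZVP//B3LYP-D3(BJ)/def2-SVP. How high, then, is each barrier? The calculation finds that the barrier in electronic energy above the separated molecules at ωB97M-V/def2-TZVP//B3LYP-D3(BJ)/def2-SVP in the gas phase on path 2, 15.6 kcal/mol, and that on path 1, 14.7 kcal/mol, are about the same. A sceptic asks for the gap itself, stated as a gap: the barrier in electronic energy above the separated molecules at ωB97M-V/def2-TZVP//B3LYP-D3(BJ)/def2-SVP in the gas phase of path 1 and that of path 2 lie 0.9 kcal/mol apart, which counts as about the same.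

Does the level used for the geometries tell the same two saddle points apart? There, the barrier in electronic energy above the separated molecules at B3LYP-D3(BJ)/def2-SVP in the gas phase on path 2, 10.1 kcal/mol, and that on path 1, 10.6 kcal/mol, are about the same.

What of the products, the two fused bicyclic structures that differ in which ring carbon carries the oxygen? On that count, the reaction energy in electronic energy between the separate, relaxed molecules of the two sides at ωB97M-V/def2-TZVP//B3LYP-D3(BJ)/def2-SVP in the gas phase on path 2, -42.7 kcal/mol, is higher than that on path 1, -43.8 kcal/mol.

Which path, then, does the computed barrier single out? As for the verdict, path 1 and path 2 lie too close to name a winner.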